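`COC[C:8](=[CH2:1])[CH2:9][O:4][C:2](SC)=[S:6]`

Two bonds are at stake in this step: S6-C1 has to form and O4-C9 has to break. Those labels mean nothing until they are checked against the drawing. Here it is: `COC[C:8](=[CH2:1])[CH2:9][O:4][C:2](SC)=[S:6]>>COC[C:8]([CH2:1][S:6][C:2](SC)=[O:4])=[CH2:9]`.

Read it atom by atom. On the left, C2 carries S6 through a double bond, O4 through a single bond, and a methylthio group. O4 is joined to C9, C9 is joined to C8, and C8 carries the methoxymethyl group and a double bond to the methylene end C1. On the right, S6 is joined to C1, C2 carries O4 through a double bond, and C9 is the methylene end. The rest of the redrawing can be checked bond by bond: S6-C2 drops to a single bond, C2-O4 rises to a double bond, C8-C1 drops to a single bond, and C9-C8 rises to a double bond.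

The step drawn here, read from left to right, is a concerted [3,3] rearrangement of an O-allylic thiono compound to the S-allylic thiolo compound.

A name, though, gives no numbers. The atoms to watch are S6, C2, O4, C9, C8 and C1: in the calculation they form a ring of six atoms at the saddle point, and they lie roughly as in the boat form of cyclohexane, not as in its chair form. Two things stay open: where the transition state lies, and how high it stands.

Two conventions come next. What follows is electronic energy at B3LYP-D3(BJ)/def2-SVP in the gas phase wherever nothing else is named, with each barrier counted from the minimum at the reactant end of the path. In the same way, by bond order is meant the Wiberg bond order in the IAO basis. Along the path the bonds change in one stage.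

Where along the path does the transition state lie? The transition state lies at 36% of the stretch of the path in which the bonds change. And how far have S6-C1 and O4-C9 changed by then, taken as a pair? The two forming and breaking bonds have made 43% of their change in bond order at the transition state, on average: by that measure (under 40% early, over 60% late) it is central; where it lies on the way, in per cent of the stretch, is another measure.

A mean can hide a bond, though. What do S6-C1 and O4-C9 look like at that point, each on its own? 36% into the stretch of the path in which the bonds change, the electronic energy at B3LYP-D3(BJ)/def2-SVP in the gas phase stands at 26.3 kcal/mol above the minimum at the reactant end of the path; S6-C1 is 2.58 Å long (bond order 0.30), O4-C9 is 1.92 Å long (0.41).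

How high is the barrier at this saddle point? The calculation gives a 26.3 kcal/mol barrier in electronic energy above the minimum at the reactant end of the path at B3LYP-D3(BJ)/def2-SVP in the gas phase, and beside it stands a 31.9 kcal/mol barrier in electronic energy above the minimum at the reactant end of the path at ωB97M-V/def2-TZVP//B3LYP-D3(BJ)/def2-SVP in the gas phase.

Turn to S6-C1 and O4-C9 again. How long are they, and what are their bond orders, where the stretch closes? 100% into the stretch of the path in which the bonds change, the electronic energy at B3LYP-D3(BJ)/def2-SVP in the gas phase stands at 6.1 kcal/mol above the minimum at the reactant end of the path; S6-C1 is 1.97 Å long (bond order 0.89), O4-C9 is 2.50 Å long (0.02). The point at 100% of that stretch is not the path's end: its energy stands 15.7 kcal/mol above the minimum at the product end of the path. The step as drawn has a reaction energy in electronic energy between the minima at the two ends of the path at B3LYP-D3(BJ)/def2-SVP in the gas phase that comes to -9.6 kcal/mol.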